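In `C[Si](C)(C)C[C:4](=[CH2:9])[CH2:8][S:3][C:7]#[N:1]>>C[Si](C)(C)C[C:4]([CH2:9][N:1]=[C:7]=[S:3])=[CH2:8]`, the allyl unit runs C9, C4, C8: C9 and C8 are methylene carbons, each with two hydrogens, and C4 between them carries a trimethylsilylmethyl group, whose silicon stands one carbon away from C4. As drawn, from left to right, this step is a [3,3]-sigmatropic rearrangement of an allylic cyanate or thiocyanate to an isocyanate or isothiocyanate. The reactant is an allyl thiocyanate: C8 is bonded to S3, S3 to C7 of the cyano group, and C7 to N1 by a triple bond, while C4 and C9 share the alkene double bond. The product is the isomeric allyl isothiocyanate, in which C7 stands between N1 and S3 as the middle atom of two adjacent double bonds. On the product side N1-C9 is the new bond and S3-C8 is gone, so the allyl unit is held by nitrogen and the sulfur is left as a terminal atom on C7. C7-S3 rises to a double bond, N1-C7 drops to a double bond, C8-C4 rises to a double bond, and C4-C9 drops to a single bond. C8 ends as the terminal alkene methylene, and C9 as the methylene on nitrogen. At the transition state N1, C7, S3, C8, C4 and C9 form a ring of six atoms. The geometries come from B3LYP-D3(BJ)/def2-SVP and stay the same at both levels; each reaction energy is taken between the reactant and the product, each at its lowest located minimum; the comparison is of electronic energies in the gas phase. At B3LYP-D3(BJ)/def2-SVP this step's reaction energy is -12.3 kcal/mol; at ωB97M-V/def2-TZVP it is -4.3 kcal/mol; that is a shift of +8.0 kcal/mol. For this class (378 counted steps), shifts run from +2.3 kcal/mol to +8.8 kcal/mol in eight cases of ten, with a median of +5.6 kcal/mol; among those counted, this step lies inside that span. With a further step of this class in hand, add 5.6 kcal/mol to the value at B3LYP-D3(BJ)/def2-SVP, and the result estimates that step's reaction energy at ωB97M-V/def2-TZVP, with a margin of 3.3 kcal/mol, as far as that span reaches from the median; what the margin covers is the shift's spread among the counted steps, not the error of either level. Worked on this step, -12.3 kcal/mol plus 5.6 kcal/mol makes -6.7 kcal/mol, against -4.3 kcal/mol at ωB97M-V/def2-TZVP, 2.4 kcal/mol away, inside the margin.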